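In the reactant `C[C:1]1(C)[NH:6][C:8](=O)[C@@H:3]1O`, two methyl groups sit on C1, a hydroxyl group and a hydrogen on C3, a hydrogen on N6 and a carbonyl oxygen on C8. The step as drawn is `C[C:1]1(C)[NH:6][C:8](=O)[C@@H:3]1O>>C[C:1](C)=[CH:3]O.O=[C:8]=[NH:6]`. The steps of its class are taken from two public data sets and computed anew: those in which the same pattern of bonds between the same elements forms, breaks and changes in order. The reactant is a beta-lactam: a four-membered ring of C1, N6, C8 and C3, with N6 and C8 joined as the amide unit. C1 carries no hydrogen: its four bonds go to the two methyl carbons, N6 and C3. C3, the one stereocentre as drawn, is bonded to C1, C8, the hydroxyl oxygen and its hydrogen. C8 stands between N6 and C3, and N6 stands between C1 and C8. The step takes the ring apart at two bonds. C3-C8 breaks, which parts the carbonyl carbon from the carbon that bears the hydroxyl group. C1-N6 breaks, which parts the nitrogen from the carbon that bears the two methyl groups. These two bonds share no atom, and no new bond forms between atoms that were apart. No hydrogen changes its atom. At the saddle point, the reacting atoms C1, C3, C8 and N6 form a ring of four atoms. Two molecules come out of the step. In the enol `C[C:1](C)=[CH:3]O`, C1-C3 rises to a double bond. In isocyanic acid `[NH:6]=[C:8]=O`, N6-C8 rises to a double bond, and C8 now bears two double bonds, one to N6 and one to its oxygen. Electronic energies in the gas phase, barriers from the minimum at the reactant end of the path; both levels on geometries from B3LYP-D3(BJ)/def2-SVP. Between B3LYP/def2-SVP and B3LYP-D3(BJ)/def2-SVP this step's barrier moves by -0.9 kcal/mol: from 46.1 kcal/mol to 45.2 kcal/mol. Over 85 steps of the class, computed alike, that change has a median of -0.5 kcal/mol; its middle eight tenths run from -0.8 kcal/mol to +0.1 kcal/mol: this step lies under the lower end of that span. A small median move, -0.5 kcal/mol: what counts on a next step of this class computed alike is the allowance, 0.6 kcal/mol around the barrier at B3LYP/def2-SVP with the median added: it held in eight of ten or more of these steps. This step's own sum, 45.6 kcal/mol, misses its barrier at B3LYP-D3(BJ)/def2-SVP by 0.4 kcal/mol: within the allowance; that allowance is the span's longer side: a step can lie beyond the nearer end of the span and within the allowance; with nothing added the two barriers lie 0.9 kcal/mol apart; this step is itself among the 85 steps counted.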